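How high is the barrier of this step, and what does its transition state look like: `C(c1ccc(cc1)-c1ccccc1)[N:8]1[C@H](C(NO)=O)CCC1.C(=O)(NC)[CH2:1][Cl:6]>>CNC(=O)[CH2:1][N@+:8]1(Cc2ccc(-c3ccccc3)cc2)CCC[C@H]1C(=O)NO.[Cl-:6]`?

Look at the structures first. N8 is a ring nitrogen of the substrate with three carbon neighbours: two in the ring and a methylene group that bears two linked benzene rings. One of its ring neighbours also carries the hydroxamic acid group. On the chloroacetamide, C1 is a methylene carbon bonded to Cl6 and to the amide carbonyl carbon.

Now compare the two sides of the drawing. One bond forms and one breaks: N8-C1 is the new bond, and C1-Cl6 is lost. In the product N8 has four carbon neighbours and a positive formal charge, and Cl6 stands apart as chloride.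

As drawn, the step is a halide displacement at carbon by a tertiary amine.

What could you reason from this alone? The forecaster reasoned that two neutral partners must separate charge here. The forecaster expected the amide carbonyl next to C1 to ease the substitution. It thought that the departing chloride should find support at the amide hydrogen. The forecaster judged that the groups around N8 would work against the attack. It also argued that the hydroxamic acid substituent would reduce the lone pair of N8. The forecaster concluded that these effects should partly cancel in the barrier. It expected C1-Cl6 to be stretched at the saddle point and N8-C1 to stay somewhat long.

Now for the calculation, with one note on terms: GFN2-xTB gave the Wiberg bond orders and the charges. The two outer pictures give the scale. The reactant side shows C1-Cl6 of length 1.79 Å at the path's start, and the product side shows an N8-C1 length of 1.50 Å at the path's end.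

Between them lies the saddle point, whose computed structure shows N8-C1 of length 2.01 Å and C1-Cl6 at 2.32 Å at the saddle. For the forming bond, the guess of 2.00 Å for N8-C1 lay 0.01 Å too short. The guess of 2.35 Å for C1-Cl6 came out 0.03 Å too long. Its bonding shows N8-C1 with a bond order of 0.37 and C1-Cl6 with a bond order of 0.49.

That leaves your first question, the height.

The source of energies and geometries is the neural network potential OrbMol v2.

Gas-phase electronic energy is meant, counted from the partners' complex, if nothing else is said. For this step the calculation arrives at a barrier that comes to 33.5 kcal/mol. The blind guess of 24.0 kcal/mol for the barrier ended up 9.5 kcal/mol too low. The barrier comes from one initial conformer. The potential approximates ωB97M-V in def2-TZVPD.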